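A: The forecaster's first thought, on seeing `C=C[C:7](=O)[CH:5](C)[N:4]=[O:1]` beside `C=C[C:7](=O)/[N+:4]([O-:1])=[CH:5]/C`, was that an acyl group should wander from a carbon to the neighbouring nitrogen.
B: Read me the bonds as drawn.
A: C7 is the carbonyl carbon and carries the vinyl group. In the reactant it is bonded to C5, which holds a methyl group and the nitroso nitrogen N4. In the product C7 is bonded to N4. The bond C7-N4 forms and the bond C5-C7 breaks. In the drawing C5-N4 rises to a double bond and N4-O1 drops to a single bond, with a formal plus on N4 and a formal minus on O1.
B: How did the forecaster picture the crossing?
A: The forecaster pictured C7 bridging C5 and N4 in a small ring of the reacting atoms. It reasoned that the lone pair on nitrogen could reach toward the carbonyl carbon. It thought that the carbonyl group would migrate readily, since its pi system could take up density from that lone pair.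
B: And the two partial bonds?
A: The forecaster reasoned that the tight ring should force them to be alike in length. It expected the breaking bond to be stretched and the forming bond to be still long. The forecaster concluded that the transition state would be central.
B: What of the barrier?
A: The forecaster argued that a neutral closed-shell shift through such a ring, with a bond to carbon breaking, should be costly but not prohibitive.
B: Now the calculation. Is there any stop on the way?
A: As for the course, the path runs in one stage. At the saddle point the reacting atoms form a ring of three atoms, and the optimised structure has a single imaginary frequency of 441i cm-1.
B: What moves in that mode?
A: In it C7-N4 makes up 47% of the stretching of the two forming and breaking bonds in the imaginary mode, and C5-C7 makes up 53% of the stretching of the two forming and breaking bonds in the imaginary mode.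
B: Take the forming bond.
A: The saddle point shows a C7-N4 distance of 1.93 Å at the transition state. On that length, the forecast of 1.95 Å for C7-N4 came out 0.02 Å too long, which counts as a hit. For scale, the finished bond has a C7-N4 distance of 1.50 Å at the product end of the path.
B: And the breaking bond?
A: It starts with a C5-C7 distance of 1.54 Å at the reactant end of the path, and the computed saddle point has a C5-C7 distance of 2.00 Å at the transition state. The forecast of 1.85 Å for C5-C7 came out 0.15 Å too short, which counts as a hit.
B: Lengths are one measure. How far have the bonds come electronically?
A: A convention to begin with: bond orders are Wiberg bond orders in the IAO basis and charges are IAO charges, at B3LYP-D3(BJ)/def2-SVP. The two partial bonds show a C7-N4 bond order of 0.35 at the transition state and a C5-C7 bond order of 0.39. The two bonds that only change order show a C5-N4 bond order of 1.27 and an N4-O1 bond order of 1.51.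
B: As progress?
A: C7-N4 has made 39% of its change in bond order, and C5-C7 has made 59% of its change in bond order. Across both, on average the two forming and breaking bonds stand at 49% of their change in bond order.
B: Where does that leave the saddle point on the path?
A: Regarding its position, the blind forecast that the transition state would be central holds: this is a central transition state.
B: Does charge shift among the three ring atoms?
A: C7 carries 0.36 e on C7 at the reactant end of the path and 0.39 e on C7 at the transition state. For the carbon it leaves, the values are -0.09 e on C5 at the reactant end of the path and -0.04 e on C5 at the transition state. For nitrogen they are 0.08 e on N4 at the reactant end of the path and 0.07 e on N4 at the transition state.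
B: Then the energies. Under which convention?
A: For the energies, what follows is electronic energy at ωB97M-V/def2-TZVP on geometries from B3LYP-D3(BJ)/def2-SVP in the gas phase wherever nothing else is named, with each barrier counted from the minimum at the reactant end of the path. The step ends with a reaction energy in electronic energy between the minima at the two ends of the path at ωB97M-V/def2-TZVP//B3LYP-D3(BJ)/def2-SVP in the gas phase that comes to -7.7 kcal/mol.
B: How high is the climb, and how does it depend on the functional?
A: The geometry level itself yields a 28.9 kcal/mol barrier in electronic energy above the minimum at the reactant end of the path at B3LYP-D3(BJ)/def2-SVP in the gas phase. A second functional yields a 33.3 kcal/mol barrier in electronic energy above the minimum at the reactant end of the path at M06-2X/def2-TZVP//B3LYP-D3(BJ)/def2-SVP in the gas phase. The reference value is a 34.1 kcal/mol barrier in electronic energy above the minimum at the reactant end of the path at ωB97M-V/def2-TZVP//B3LYP-D3(BJ)/def2-SVP in the gas phase.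
B: And against that value?
A: Here the blind forecast of 32.0 kcal/mol for the barrier in electronic energy above the minimum at the reactant end of the path at ωB97M-V/def2-TZVP//B3LYP-D3(BJ)/def2-SVP in the gas phase came out 2.1 kcal/mol too low.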